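Exam question: by what path does the six-membered ring of `O=[C:4]1[O:5][CH2:2][CH:7]=[CH:3][C@H:1]1c1ccco1` give up carbon dioxide to leave the diene `C=C/C=C/c1ccco1`, how high is the barrier, and where on the path does the transition state lie?

C1 carries the furyl group and is bonded to the carbonyl carbon C4 and to the alkene carbon C3. C2 is a methylene carbon, bonded to the ring oxygen O5 and to the alkene carbon C7. The ring has six atoms. Two bonds break, C1-C4 and C2-O5. C1-C3 and C7-C2 rise to double bonds, O5-C4 rises to a double bond, and C3-C7 drops to a single bond. C4 departs with O5 and the carbonyl oxygen as `O=C=O`, and the four carbons C1, C3, C7 and C2 remain as a chain with the furyl group at C1.

The forecaster argued that the barrier should stay below that of an all-carbon ring, because the ester group already holds much of the carbonyl stabilisation of the departing fragment. It also reasoned that the furyl group should stabilise the unsaturation developing at C1. The forecaster judged the two breaking bonds to be unequal. Stretching C1-C4 should build partial radical or anionic character at C1, and the forecaster thought the furyl group would delocalise it. Breaking C2-O5 would leave a terminal methylene with no stabilising substituent. C1-C4 was therefore expected to change before C2-O5. The forecaster pictured a single-stage path with one transition state. The need to stretch both bonds should keep that transition state central.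

Following the reaction takes two conventions. What follows is electronic energy at B3LYP-D3(BJ)/def2-SVP in the gas phase wherever nothing else is named, with each barrier counted from the minimum at the reactant end of the path. Charges are IAO charges and bond orders are Wiberg bond orders in the IAO basis.

Starting out from the reactant end, the things to look at are the lengths and bond orders of the two breaking bonds. 24% into the stretch of the path in which the bonds change, the electronic energy at B3LYP-D3(BJ)/def2-SVP in the gas phase stands at 25.6 kcal/mol above the minimum at the reactant end of the path; C1-C4 is 1.67 Å long (bond order 0.80), C2-O5 is 1.82 Å long (0.70). The same two bonds can be read again at the middle of the stretch. 50% into that stretch the energy stands at 36.3 kcal/mol; C1-C4 is 1.91 Å long (bond order 0.48), C2-O5 is 2.03 Å long (0.34). Where on this stretch does the transition state stand? The transition state comes at 48% of the stretch of the path in which the bonds change. The blind forecast that the transition state would be central holds: judged by how far the bond changes have come, the transition state is central.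

How high is that pass? The calculation gives the transition state a barrier in electronic energy above the minimum at the reactant end of the path at B3LYP-D3(BJ)/def2-SVP in the gas phase that comes to 36.4 kcal/mol. Beside it stands a barrier in electronic energy above the minimum at the reactant end of the path at ωB97M-V/def2-TZVP//B3LYP-D3(BJ)/def2-SVP in the gas phase that comes to 42.9 kcal/mol. As for the height of the climb, the blind forecast of 34.0 kcal/mol for the barrier in electronic energy above the minimum at the reactant end of the path at B3LYP-D3(BJ)/def2-SVP in the gas phase came out 2.4 kcal/mol too low.

Now the way the bonds move along the path. The blind forecast that the path would run in one stage holds: along the path the bonds change in one stage. Each breaking bond has its own midpoint on the stretch. C2-O5 is half changed at 42% of the stretch of the path in which the bonds change, and C1-C4 is half changed at 51% of that stretch. C2-O5 is further along than C1-C4 at the transition state. On the sequence of the two breaking bonds, the blind forecast that C1-C4 would change before C2-O5 along the path has the numbers leaning against it: they put C2-O5 ahead, though not by enough on every measure for a firm call.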